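The step as drawn: `C[Si](C)(C)O[C:1]1=[CH:3][C:9](=[O:8])[C:4](=[O:7])[O:2]1>>C[Si](C)(C)O[C:1]([CH:3]=[C:9]=[O:8])=[O:2].[C-:4]#[O+:7]`.

The step drawn here, read from left to right, is a loss of carbon monoxide from a furan-2,3-dione to an alpha-oxoketene.

What sits at the reacting atoms of the reactant? C1 bears the trimethylsilyloxy group, is bonded to O2 and has a double bond to C3, which carries one hydrogen. C4 is a carbonyl carbon with O7, bonded to O2 and to C9. C9 is also a carbonyl carbon, with O8, and is bonded to C3. The ring has five atoms: C1, C3, C9, C4 and O2.

Which bonds break? Two do, O2-C4 and C4-C9, and both belong to C4. That carbon leaves the ring with O7 as `[C-:4]#[O+:7]`, carbon monoxide, in which C4-O7 is a triple bond.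

What becomes of the other four ring atoms? They open to the chain of `C[Si](C)(C)O[C:1](=[O:2])[CH:3]=[C:9]=[O:8]`. O2 is then bonded to C1 alone, and O2-C1 rises to a double bond. C3-C1 drops to a single bond. C9-C3 rises to a double bond, and C9 ends between C3 and O8 as the ketene carbon.

Each barrier stands above the reactant at its lowest located minimum; nothing was optimised in a solvent model: the gas-phase geometries are kept, and the energy in such a model is computed on them as they are; the barriers told here are electronic energies, all at B3LYP-D3(BJ)/def2-SVP.

For this step a barrier of 20.1 kcal/mol in the gas phase stands beside one of 24.3 kcal/mol in a conductor-like polarizable continuum model of acetonitrile: a change of +4.2 kcal/mol.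

Looking at all 368 counted steps of this class, this change of medium moves the barrier by +3.1 kcal/mol in the median; +1.8 kcal/mol to +3.7 kcal/mol covers eight of ten steps; this step is one of the counted; it lies above that span.

Where a further step of this class comes in, the barrier in the conductor-like model of acetonitrile is estimated as the one in the gas phase plus 3.1 kcal/mol, the margin being 1.3 kcal/mol, the farthest that the span runs from its median; the margin takes up the spread of the shift: how near a continuum model comes to a real solvent is another matter.

For the step at hand, 20.1 kcal/mol plus 3.1 kcal/mol gives 23.2 kcal/mol; computed in the conductor-like model of acetonitrile, the barrier is 24.3 kcal/mol; the gap, 1.1 kcal/mol, lies inside the margin; had nothing been added, 4.2 kcal/mol would lie between the two; a step past the span's end nearer the median may still be inside the margin, which goes by the longer side.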